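Two groups catch my eye in this drawing, `CO[C:7]([CH2:1][C@H:6](C(F)(F)F)[CH:3]=[CH2:8])=[CH2:9]>>CO[C:7](=[CH2:1])[CH2:9][CH2:8]/[CH:3]=[CH:6]\C(F)(F)F`: a trifluoromethyl group on C6 and a methoxy group on C7. C6 also carries the vinyl arm, C3 and C8, and the methylene C1 links C6 to C7, which carries the methylene end C9.

As drawn, from left to right, this step is a Cope rearrangement.

Reading the two sides against each other, C8-C9 forms and C6-C1 breaks. C3-C6 gains double-bond character and C1-C7 gains double-bond character, while C8-C3 drops to a single bond and C7-C9 drops to a single bond. So the trifluoromethyl group ends up on a double bond, C3-C6, and the methoxy group stays on C7, on the new double bond to C1. At the saddle point the reacting atoms form a ring of six atoms, in a chair. That saddle point and the minima on both sides were optimised at B3LYP-D3(BJ)/def2-SVP in the gas phase; every other level here is a single point on those structures.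

What I want to know: how high is the barrier at that level, what do the other two levels give for it, and how far apart do those numbers stand? And what does each level give for the energy between the two ends?

The setting, unless another is named: electronic energy, B3LYP-D3(BJ)/def2-SVP, the gas phase, with a barrier measured from the reactant at its lowest located minimum. On those structures the step needs a 36.2 kcal/mol barrier above the reactant at its lowest located minimum, in electronic energy at B3LYP-D3(BJ)/def2-SVP in the gas phase. The first single point brings a 37.4 kcal/mol barrier above the reactant at its lowest located minimum, in electronic energy at B3LYP/6-31G(d)//B3LYP-D3(BJ)/def2-SVP in the gas phase. The second single point brings a 43.5 kcal/mol barrier above the reactant at its lowest located minimum, in electronic energy at ωB97M-V/def2-TZVP//B3LYP-D3(BJ)/def2-SVP in the gas phase.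

Now the two ends of the step, where the calculation has a reaction energy of 1.2 kcal/mol between the reactant and the product, each at its lowest located minimum, in electronic energy at B3LYP-D3(BJ)/def2-SVP in the gas phase. The first single point brings a reaction energy of 0.9 kcal/mol between the reactant and the product, each at its lowest located minimum, in electronic energy at B3LYP/6-31G(d)//B3LYP-D3(BJ)/def2-SVP in the gas phase. The second single point brings a reaction energy of 3.0 kcal/mol between the reactant and the product, each at its lowest located minimum, in electronic energy at ωB97M-V/def2-TZVP//B3LYP-D3(BJ)/def2-SVP in the gas phase.

Last, each single point beside the barrier on the optimised structures. Going from B3LYP-D3(BJ)/def2-SVP to B3LYP/6-31G(d)//B3LYP-D3(BJ)/def2-SVP, in electronic energy in the gas phase, raises the barrier, counted from the reactant at its lowest located minimum, by 1.2 kcal/mol. Going from B3LYP-D3(BJ)/def2-SVP to ωB97M-V/def2-TZVP//B3LYP-D3(BJ)/def2-SVP, in electronic energy in the gas phase, raises the barrier, counted from the reactant at its lowest located minimum, by 7.3 kcal/mol.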